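`O=C1C[N:8]2C[CH2:6][C@@H]12`

What has to be known before a barrier can be trusted? To begin with, which atoms take part. At the saddle point the reacting atoms form a ring of four atoms: N8, the hydrogen H6, the carbon C6, and the methylene carbon that joins C6 to N8. The whole step is `O=C1C[N:8]2C[CH2:6][C@@H]12>>O=C1C[NH+:8]2C[CH-:6][C@@H]12`.

The reactant `O=C1C[N:8]2C[CH2:6][C@@H]12` is a bicyclic amino ketone with N8 as a neutral amine nitrogen bearing three carbon substituents. C6 is a ring methylene carbon, and H6 is one of its hydrogens. In the product `O=C1C[NH+:8]2C[CH-:6][C@@H]12` the hydrogen sits on nitrogen. Two bonds change. C6-H6 breaks. N8-H6 forms. As drawn, N8 ends with a formal positive charge and C6 with a formal negative charge, and nothing else in the skeleton is redrawn.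

How high does the energy go along such a transfer? A number is only readable once its convention is fixed, and here barriers are counted from the minimum at the reactant end of the path; unless something else is named they are given in electronic energy, in the gas phase, at B3LYP-D3(BJ)/def2-SVP. The saddle point and the minima on both sides of it were optimised at B3LYP-D3(BJ)/def2-SVP; every other level is a single point on those structures.

The sceptic's next question follows directly: how much of the number belongs to the molecule, and how much to the level chosen? That can be answered only by putting the levels side by side, so the barriers come next. The calculation gives this result: keeping the structures of the saddle point and of the minima on both sides as B3LYP-D3(BJ)/def2-SVP gave them, the barrier in electronic energy above the minimum at the reactant end of the path in the gas phase is 107.4 kcal/mol at B3LYP-D3(BJ)/def2-SVP, 107.3 kcal/mol at B3LYP/def2-SVP, 106.7 kcal/mol at M06-2X/def2-TZVP and 107.1 kcal/mol at ωB97M-V/def2-TZVP.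

What of the two ends of the path, the neutral amine and the charge-separated product? For the geometry's own level the calculation gives a reaction energy in electronic energy between the minima at the two ends of the path at B3LYP-D3(BJ)/def2-SVP in the gas phase that comes to 101.5 kcal/mol. The next level yields a reaction energy in electronic energy between the minima at the two ends of the path at B3LYP/def2-SVP//B3LYP-D3(BJ)/def2-SVP in the gas phase that comes to 101.6 kcal/mol. Then comes a reaction energy in electronic energy between the minima at the two ends of the path at M06-2X/def2-TZVP//B3LYP-D3(BJ)/def2-SVP in the gas phase that comes to 99.0 kcal/mol. The remaining level supplies a reaction energy in electronic energy between the minima at the two ends of the path at ωB97M-V/def2-TZVP//B3LYP-D3(BJ)/def2-SVP in the gas phase that comes to 99.4 kcal/mol.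

Now the shifts of the barrier against the geometry's own level, taken in the same order of levels. By how much does the number move at each change? According to the calculation, going from B3LYP-D3(BJ)/def2-SVP to B3LYP/def2-SVP//B3LYP-D3(BJ)/def2-SVP, in electronic energy in the gas phase, moves the barrier, counted from the minimum at the reactant end of the path, by 0.0 kcal/mol, which counts as about the same. For the second change, going from B3LYP-D3(BJ)/def2-SVP to M06-2X/def2-TZVP//B3LYP-D3(BJ)/def2-SVP, in electronic energy in the gas phase, moves the barrier, counted from the minimum at the reactant end of the path, by 0.7 kcal/mol, which counts as about the same. For the third, going from B3LYP-D3(BJ)/def2-SVP to ωB97M-V/def2-TZVP//B3LYP-D3(BJ)/def2-SVP, in electronic energy in the gas phase, moves the barrier, counted from the minimum at the reactant end of the path, by 0.3 kcal/mol, which counts as about the same.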